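Which alkene does the ring opening of `COc1ccc([C:7]2=[CH:8][C:6](=O)[C@H:5]2C#N)cc1` reach over the lower barrier, the Z-alkene or the E-alkene?

The starting structure holds a four-membered ring of four carbons: C5, C6, C7 and C8. C6 carries the carbonyl oxygen, C5 carries the cyano group and one hydrogen, and C7 carries the aryl ring with its methoxy group and a double bond to C8. The reaction, with its labels, is `COc1ccc([C:7]2=[CH:8][C:6](=O)[C@H:5]2C#N)cc1>>COc1ccc(/[C:7]([CH:8]=[C:6]=O)=[CH:5]\C#N)cc1`. Nothing enters and nothing leaves, and no hydrogen moves from one atom to another: reactant and product are isomers. C6-C5 breaks, and this opens the ring. C6-C8 rises to a double bond, giving a ketene unit with the carbonyl oxygen on C6. C7-C5 rises to a double bond, and C8-C7 drops to a single bond.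

This list of changing bonds is common to both paths, and it cannot tell them apart. They differ by name, in the arrangement about the new C7-C5 double bond, with the cyano group on C5 and the aryl ring on C7. One path ends at the Z-alkene `COc1ccc(/C(C=C=O)=C\C#N)cc1`, the other at the E-alkene `COc1ccc(/C(C=C=O)=C/C#N)cc1`.

Several questions are open. How long is C6-C5 at each transition state? How high is each barrier? Where does each transition state stand between the two ends of its path? And how do the two products compare?

On progress along a path, the bond orders are of Wiberg's kind, in the IAO basis, at B3LYP-D3(BJ)/def2-SVP. Along the Z-alkene path, the optimised geometry has C6-C5 at 2.13 Å at the Z-alkene transition state. Along the E-alkene path, the optimised geometry has C6-C5 at 2.17 Å at the E-alkene transition state.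

The next question is the height of each barrier. Unless something else is named, an energy here is an electronic energy at ωB97M-V/def2-TZVP on geometries from B3LYP-D3(BJ)/def2-SVP in the gas phase, and a barrier is counted from the minimum at the reactant end of the path. In the calculation, going from the Z-alkene path to the E-alkene path raises the barrier in electronic energy above the minimum at the reactant end of the path at ωB97M-V/def2-TZVP//B3LYP-D3(BJ)/def2-SVP in the gas phase by 2.6 kcal/mol, from 21.2 kcal/mol to 23.8 kcal/mol. The Z-alkene path is favoured over the E-alkene path, of the paths computed.

What sets the two transition states apart? One point of contrast is their place between reactant and product. On the computed path, the Z-alkene transition state is central. For its rival, the E-alkene transition state is late.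

The two ends of each path form a separate question from the barriers: the reactant is common, and the two products are the alkene isomers named at the outset. Computed for these two products, the reaction energy in electronic energy between the minima at the two ends of the path at ωB97M-V/def2-TZVP//B3LYP-D3(BJ)/def2-SVP in the gas phase on the Z-alkene path, -0.7 kcal/mol, is higher than that on the E-alkene path, -1.8 kcal/mol.

The method used for the geometries carries barriers of its own. It yields a barrier on the Z-alkene path of 17.5 kcal/mol in electronic energy above the minimum at the reactant end of the path at B3LYP-D3(BJ)/def2-SVP in the gas phase. Beside this stands a barrier on the E-alkene path of 21.0 kcal/mol in electronic energy above the minimum at the reactant end of the path at B3LYP-D3(BJ)/def2-SVP in the gas phase.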